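What sits on the reacting atoms as drawn? In `CCCc1ccc[n:2]c1` the ring nitrogen N2 bears no substituent, and the propyl group stands one ring carbon away from it. In `C[C:7](=[O:9])[O:1][OH:4]` O4 carries H4 and is bonded to O1. O1 is bonded to C7, and C7 bears a methyl group and the doubly bonded O9. The whole change, as drawn, is `CCCc1ccc[n:2]c1.C[C:7](=[O:9])[O:1][OH:4]>>CCCc1ccc[n+:2]([O-:4])c1.C[C:7]([OH:9])=[O:1]`. As drawn, from left to right, this step is an oxidation of a pyridine at nitrogen to its N-oxide by a peracid.

Which bonds have to change? N2-O4 forms and H4-O9 forms, while O4-H4 and O4-O1 break. O1-C7 gains double-bond character and C7-O9 drops to a single bond.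

What could be said of the energy from this alone? The forecaster pictured N2 attacking O4 with H4 moving across to O9 in one concerted event. The forecaster judged a ring nitrogen to be a weaker nucleophile than an aliphatic amine. It argued that the weak peroxide bond should ease the attack. The propyl and methyl groups should shift the barrier only slightly. For the overall balance, the forecaster reasoned that a weak oxygen-oxygen bond is traded for a strong nitrogen-oxygen bond. It also thought a carboxylic acid hydroxyl would be a favourable exchange for a peroxidic one. The step should be clearly exothermic.

A barrier means nothing until its terms are fixed: here the level is ωB97M-V/def2-TZVP//B3LYP-D3(BJ)/def2-SVP in the gas phase, energies are told in electronic energy and a barrier is measured from the separated molecules, save where something else is named. How high is the saddle point, then? The calculation gives a barrier of 21.9 kcal/mol at ωB97M-V/def2-TZVP//B3LYP-D3(BJ)/def2-SVP in the gas phase, in electronic energy, above the separated molecules. The blind forecast of 16.0 kcal/mol for the barrier in electronic energy above the separated molecules at ωB97M-V/def2-TZVP//B3LYP-D3(BJ)/def2-SVP in the gas phase proved 5.9 kcal/mol too low.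

Is that the number to quote? Each kind of energy has to be asked in turn. With zero-point energy included, the saddle point stands at a barrier of 21.8 kcal/mol at ωB97M-V/def2-TZVP//B3LYP-D3(BJ)/def2-SVP in the gas phase, in electronic energy with zero-point energy, above the separated molecules. The enthalpy of activation is the enthalpy difference between the saddle point and the separated molecules, which counts zero-point energy, thermal energy and the pressure-volume term on top of the electronic energy. Its value is a barrier of 21.9 kcal/mol at ωB97M-V/def2-TZVP//B3LYP-D3(BJ)/def2-SVP in the gas phase, in enthalpy, above the separated molecules.

What of free energy? The harmonic treatment brings a barrier of 31.9 kcal/mol at ωB97M-V/def2-TZVP//B3LYP-D3(BJ)/def2-SVP in the gas phase, in free energy (harmonic, 1 atm), above the separated molecules. At B3LYP-D3(BJ)/def2-SVP in the gas phase, free energy (harmonic, 1 atm) in place of electronic energy raises the barrier, counted from the separated molecules, by 10.0 kcal/mol. And if the low modes are handled after Grimme? That treatment brings a barrier of 33.9 kcal/mol at ωB97M-V/def2-TZVP//B3LYP-D3(BJ)/def2-SVP in the gas phase, in free energy (low modes after Grimme, 1 atm), above the separated molecules.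

The standard state remains to be checked. On the molar scale the harmonic treatment gives a barrier of 30.0 kcal/mol at ωB97M-V/def2-TZVP//B3LYP-D3(BJ)/def2-SVP in the gas phase, in free energy (harmonic, 1 M), above the separated molecules. The Grimme treatment on that scale gives a barrier of 32.0 kcal/mol at ωB97M-V/def2-TZVP//B3LYP-D3(BJ)/def2-SVP in the gas phase, in free energy (low modes after Grimme, 1 M), above the separated molecules.

Where does the step lead? The geometry method finds a reaction energy of -31.5 kcal/mol at B3LYP-D3(BJ)/def2-SVP in the gas phase, in electronic energy, between the minima at the two ends of the path. The path shows a reaction energy of -28.3 kcal/mol at ωB97M-V/def2-TZVP//B3LYP-D3(BJ)/def2-SVP in the gas phase, in electronic energy, between the minima at the two ends of the path. The two sides show a reaction energy of -22.2 kcal/mol at ωB97M-V/def2-TZVP//B3LYP-D3(BJ)/def2-SVP in the gas phase, in electronic energy, between the separate, relaxed molecules of the two sides. The blind forecast of -28.0 kcal/mol for the reaction energy in electronic energy between the separate, relaxed molecules of the two sides at ωB97M-V/def2-TZVP//B3LYP-D3(BJ)/def2-SVP in the gas phase proved 5.8 kcal/mol too low.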